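Student: How does this molecule split into two fragments, and how high is the climb?

Tutor: Start with the drawing: `[H]/N=[C:8](/C)[NH:1][CH:9](CC)[NH2:5]>>[H]/N=[C:8](/C)[NH2:5].[H]/[N:1]=[CH:9]/CC`. On the left, C8 carries a methyl group and a doubly bonded nitrogen with its hydrogen, and a single bond ties it to N1. C9 carries an ethyl group, a hydrogen and two nitrogens, N1 and the amino nitrogen N5. So N1 links C8 to C9, and N5 hangs on C9 alone. Reading across to the right, C8-N5 forms, N1-C8 breaks, C9-N5 breaks and C9-N1 rises to a double bond. At the transition state, C8, N1, C9 and N5 make up a ring of four atoms.

Now let us reason from those structures as a forecaster did. The forecaster pictured N5 swinging in to attack C8 across that ring. The forecaster reasoned that N5 would need to build up bonding to C8 before either old bond could leave. It expected C8-N5 to form earlier than C9-N5 would break. It expected two stages along the path, an approach stage of C8-N5 bonding and then the two cleavages. It expected a central transition state, since the ring should leave C8 bonded in part to both nitrogens. It reasoned that the four-atom geometry and the disturbed conjugation at C8 would cost energy, and that the lone pair on N5 would buy some of it back.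

Now the calculation. For what comes next, the level is B3LYP-D3(BJ)/def2-SVP in the gas phase and the energies are given in electronic energy, unless something else is named; a barrier is counted from the minimum at the reactant end of the path. By bond order is meant the Wiberg bond order in the IAO basis.

Keep your eye on C8-N5, N1-C8 and C9-N5 on the way up. At 25% of the stretch of the path in which the bonds change the electronic energy at B3LYP-D3(BJ)/def2-SVP in the gas phase is 43.7 kcal/mol above the minimum at the reactant end of the path, with C8-N5 at 1.96 Å (bond order 0.26), N1-C8 at 1.65 Å (0.84), C9-N5 at 1.48 Å (0.97).

Where does the transition state lie? The transition state lies at 56% of the stretch of the path in which the bonds change. The blind forecast that the transition state would be central holds: judged by how far the bond changes have come, the transition state is central.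

How high is that saddle point? The calculation gives a barrier of 67.0 kcal/mol in electronic energy above the minimum at the reactant end of the path at B3LYP-D3(BJ)/def2-SVP in the gas phase. Beside it stands a barrier of 67.5 kcal/mol in electronic energy above the minimum at the reactant end of the path at ωB97M-V/def2-TZVP//B3LYP-D3(BJ)/def2-SVP in the gas phase. On the height of the saddle, the blind forecast of 38.0 kcal/mol for the barrier in electronic energy above the minimum at the reactant end of the path at B3LYP-D3(BJ)/def2-SVP in the gas phase lies 29.0 kcal/mol under the calculated value.

Do the bonds change together or one after the other? Along the path N1-C8 and C8-N5 change together. C8-N5 is half changed at 45% of the stretch of the path in which the bonds change, and C9-N5 is half changed at 67% of that stretch. The blind forecast that C8-N5 would change before C9-N5 along the path holds: along the path C8-N5 changes before C9-N5. The forecast that the path would run in two stages does not hold: the path runs in one stage.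

Now look at N1-C8 and C9-N5 once more on the way down. At 75% of the stretch of the path in which the bonds change the electronic energy at B3LYP-D3(BJ)/def2-SVP in the gas phase is 55.6 kcal/mol above the minimum at the reactant end of the path, with C8-N5 at 1.49 Å (bond order 0.94), N1-C8 at 2.31 Å (0.07), C9-N5 at 1.89 Å (0.32). The point at 75% of that stretch is not the path's end: its energy stands 45.3 kcal/mol above the minimum at the product end of the path. Last comes a reaction energy of 10.3 kcal/mol in electronic energy between the minima at the two ends of the path at B3LYP-D3(BJ)/def2-SVP in the gas phase.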